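`O=[S:8]1(=O)[CH2:7][C:5](C(F)(F)F)=[CH:1][C@H:2]1c1ccccc1>>O=[S:8]=O.FC(F)(F)[C:5](=[CH2:7])/[CH:1]=[CH:2]\c1ccccc1`

`O=[S:8]1(=O)[CH2:7][C:5](F)=[CH:1][C@H:2]1c1ccccc1>>O=[S:8]=O.F[C:5](=[CH2:7])/[CH:1]=[CH:2]\c1ccccc1`

As drawn, from left to right, either reaction is a cheletropic loss of sulfur dioxide from a 3-sulfolene to a diene.

The single change between the two structures is the group on C5: the trifluoromethyl member carries a trifluoromethyl group there, the fluoro member a fluorine atom. Everything else is drawn alike. In each member the reactant is a five-membered ring made of S8, C7, C5, C1 and C2. S8 bears two oxygen atoms, C7 is a methylene carbon, C5 and C1 share the ring double bond, and C2 is a stereocentre with one hydrogen and a phenyl group. In both reactions two bonds break, C7-S8 and C2-S8, and no bond is drawn forming between atoms that were unbonded. C7-C5 rises to a double bond, C1-C2 rises to a double bond, and C5-C1 drops to a single bond. The varied group stands on neither end of a breaking bond. C5 is bonded directly to C7, an end of C7-S8, and so sits next to an atom that parts from sulfur; C1 lies between C5 and C2, the end of C2-S8. Both reactions give two products. One is sulfur dioxide, which holds S8 and its two oxygen atoms. The other is an open-chain diene with the carbon sequence C7, C5, C1, C2: a methylene end at C7, the varied group on C5, and the phenyl group on C2, cis to C5 across C1-C2.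

Both members' barriers are counted from the reactant at its lowest located minimum; electronic energy and the gas phase apply to every barrier here; a gap is called only where it is larger than 1.0 kcal/mol; the geometries come from B3LYP-D3(BJ)/def2-SVP for both levels.

The trifluoromethyl member's barrier stands at 32.6 kcal/mol and the fluoro member's at 30.3 kcal/mol at M06-2X/def2-TZVP; the fluoro member's is the lower by 2.3 kcal/mol.

At ωB97M-V/def2-TZVP the barrier is 35.4 kcal/mol for the trifluoromethyl member and 32.8 kcal/mol for the fluoro member: the two lie 2.6 kcal/mol apart, and the fluoro member has the lower barrier.

Set against M06-2X/def2-TZVP, ωB97M-V/def2-TZVP moves the trifluoromethyl member's barrier by +2.8 kcal/mol and the fluoro member's by +2.5 kcal/mol; the fluoro member's barrier less the trifluoromethyl member's makes a gap of -2.3 kcal/mol before the change and of -2.6 kcal/mol after, a move of 0.3 kcal/mol.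

For the 397 pairs counted in this class, which 293 reactions make up, the median size of a barrier's move is 2.1 kcal/mol, that of a gap's move 0.2 kcal/mol; 0.4 kcal/mol or less is the move of eight gaps in ten; the order that is called at M06-2X/def2-TZVP, in 240 pairs, stands at ωB97M-V/def2-TZVP in 227, is turned round in none and is too close to call in 13; this pair is one of those counted.

When a further pair of the class is taken up, the gap at M06-2X/def2-TZVP stands for the gap at ωB97M-V/def2-TZVP, give or take 0.4 kcal/mol in eight cases of ten; a single barrier is another matter: its median move, 2.1 kcal/mol, is at least twice the gap's, 0.2 kcal/mol; none of these numbers says how accurate either level is.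

This pair's gap moves by 0.3 kcal/mol, within the allowance of 0.4 kcal/mol; the fluoro member has the lower barrier at M06-2X/def2-TZVP and at ωB97M-V/def2-TZVP alike: the order holds.

How often such an estimate holds was counted on some computed cases of the class; for further cases it may hold less often.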